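`[BH3-:4][NH3+:5].COc1ccccc1[C:2](C)=[O:1]`

Two molecules face each other in this step. One is ammonia borane, in which boron B4 carries three hydrogens, H4 among them, and nitrogen N5 carries three, H5 among them, with a formal negative charge drawn on B4 and a formal positive charge on N5. The other is a ketone: the carbonyl carbon C2 is double-bonded to O1 and bears a methyl group and a benzene ring. That six-membered ring carries a methoxy group on the carbon adjacent to the one that holds C2, so the methoxy oxygen stands three bonds from C2. No ring atom is labelled, and neither is the methyl group or the methoxy group.

The reaction as drawn is `[BH3-:4][NH3+:5].COc1ccccc1[C:2](C)=[O:1]>>[BH2:4][NH2:5].COc1ccccc1[C@@H:2](C)[OH:1]`. Reading across the arrow, H4 leaves boron and ends on the carbonyl carbon, and H5 leaves nitrogen and ends on the carbonyl oxygen. The two hydrogens thus start on neighbouring atoms, B4 and N5, and arrive on neighbouring atoms, C2 and O1. On the right, the ketone has become a secondary alcohol in which C2 holds four different groups, namely the methyl group, the ring, the former H4 and the hydroxyl oxygen, and the drawing gives one configuration at that centre. The boron compound ends with two hydrogens on B4 and two on N5, and the formal charges of the left side are gone. The methoxy group and the methyl group appear on the right as they do on the left. All of these changes belong to one step, which passes through one saddle point.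

Energies are electronic, at B3LYP-D3(BJ)/def2-SVP; the barrier is counted from the complex of the two partners; each number in a solvent rests on single points at the gas-phase geometries and is set against the gas phase; 0.5 kcal/mol or less counts as about the same. In the calculation, the passage of H4 and H5 onto the ketone carries a barrier of 14.0 kcal/mol in the gas phase. For acetonitrile, the conductor-like model raises the barrier by 3.4 kcal/mol; SMD raises it by 4.8 kcal/mol. For toluene, the conductor-like model raises the barrier by 1.9 kcal/mol; SMD raises it by 2.2 kcal/mol. Acetonitrile leaves the barrier 1.5 kcal/mol above where toluene leaves it, both in the conductor-like model. By charge is meant the IAO charge. The named atoms are the boron B4 and the nitrogen N5 of ammonia borane with their hydrogens H4 and H5, and the carbonyl carbon C2 and oxygen O1 of the ketone; H5-O1 and H4-C2 form, H5-N5 and B4-H4 break, and C2-O1 drops to a single bond. At the transition state the named atoms bear about as much charge, signs aside, as at the reactant end of the path. In every 100 steps computed alike whose named atoms bear about as much charge, signs aside, at the transition state, acetonitrile in the conductor-like model lowers the barrier in 47, raises it in 18 and leaves it about the same in 35: this step belongs to the 18 with the higher barrier; in SMD acetonitrile raises this step's barrier.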